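Look at `c1ccc([C@@H:5]([O:7][CH:9]=[CH2:1])[CH:3]=[CH2:8])cc1` and start with what sits on the reacting atoms. C5 carries a phenyl ring, a hydrogen, the oxygen O7 and a vinyl arm made of C3 and C8. O7 carries a second vinyl arm, made of C9 and C1. What else hangs on that chain of six atoms? Only hydrogens. The phenyl ring is the one substituent you have to think about.

Which bonds have to change? The new bond C1-C8 forms and O7-C5 breaks. Around them, C9-O7 rises to a double bond, C5-C3 rises to a double bond, C1-C9 drops to a single bond and C3-C8 drops to a single bond. What you get is an aldehyde with the phenyl ring on a new alkene: the E-alkene `O=CCC/C=C/c1ccccc1` or the Z-alkene `O=CCC/C=C\c1ccccc1`.

Where, then, is the fork? All four paths make and break the same bonds, and they differ by name. At the transition state the reacting atoms form a ring of six atoms, and that ring is a chair or a boat. Each shape can lead to either alkene. That gives you four paths: the chair E-alkene path, the boat E-alkene path, the boat Z-alkene path and the chair Z-alkene path.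

What would you guess from the structures alone? The forecaster reasoned that the phenyl group would govern everything. It reasoned that such a large group would want a pseudoequatorial position, which would give the E-alkene, while a pseudoaxial phenyl would give the Z-alkene. It thought that conjugation with the developing double bond would be easiest in the equatorial arrangement. The forecaster expected that the boat would carry a penalty from eclipsed bonds and, mistakenly, from the close approach of the termini (they meet in the chair too, and the boat's extra close contact is between C3 and C9). It judged that penalty larger than the cost of an axial phenyl. The forecaster expected that the barriers would rise from the chair E-alkene path through the chair Z-alkene path and the boat E-alkene path to the boat Z-alkene path, which would suffer both penalties.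

Before any energy, you need the convention: unless something else is named, an energy here is an electronic energy at M06-2X/def2-TZVP on geometries from B3LYP-D3(BJ)/def2-SVP in the gas phase, and a barrier is counted from the reactant at its lowest located minimum. The blind forecast that the barriers would rise in the order the chair E-alkene path, the chair Z-alkene path, the boat E-alkene path and the boat Z-alkene path holds: in rising order of the barrier in electronic energy above the reactant at its lowest located minimum at M06-2X/def2-TZVP//B3LYP-D3(BJ)/def2-SVP in the gas phase: the chair E-alkene path, 31.5 kcal/mol; the chair Z-alkene path, 32.6 kcal/mol; the boat E-alkene path, 36.5 kcal/mol; the boat Z-alkene path, 37.8 kcal/mol.

Take the two chairs. The barrier in electronic energy above the reactant at its lowest located minimum at M06-2X/def2-TZVP//B3LYP-D3(BJ)/def2-SVP in the gas phase of the chair Z-alkene path lies 1.1 kcal/mol above that of the chair E-alkene path. The chair E-alkene path is favoured over the chair Z-alkene path, of the paths computed. Now set a chair against a boat with the same alkene: the barrier in electronic energy above the reactant at its lowest located minimum at M06-2X/def2-TZVP//B3LYP-D3(BJ)/def2-SVP in the gas phase of the chair E-alkene path lies 5.0 kcal/mol below that of the boat E-alkene path. Over the whole series you have a range of 6.3 kcal/mol between the lowest and the highest value of the barrier in electronic energy above the reactant at its lowest located minimum at M06-2X/def2-TZVP//B3LYP-D3(BJ)/def2-SVP in the gas phase in the series.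

What do the transition states look like? By bond order is meant the Wiberg bond order in the IAO basis, by charge the IAO charge, at B3LYP-D3(BJ)/def2-SVP. The transition state is central in all four paths.

Start with the chair E-alkene path: on average the two forming and breaking bonds stand at 41% of their change in bond order at the transition state of the chair E-alkene path. O7-C5 is further along than C1-C8 at the transition state of the chair E-alkene path, with a synchronicity of 0.60 at the transition state of the chair E-alkene path. Turn to the boat E-alkene path: on average the two forming and breaking bonds stand at 42% of their change in bond order at the transition state of the boat E-alkene path. At the transition state of the boat E-alkene path, O7-C5 is further along than C1-C8, and this path has a synchronicity of 0.49 at the transition state of the boat E-alkene path.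

What about the boat Z-alkene path? On average the two forming and breaking bonds stand at 43% of their change in bond order at the transition state of the boat Z-alkene path. O7-C5 is further along than C1-C8 at the transition state of the boat Z-alkene path, with a synchronicity of 0.58 at the transition state of the boat Z-alkene path. And the chair Z-alkene path? On average the two forming and breaking bonds stand at 42% of their change in bond order at the transition state of the chair Z-alkene path. At the transition state of the chair Z-alkene path, O7-C5 is further along than C1-C8, with a synchronicity of 0.65 at the transition state of the chair Z-alkene path.

Where does the charge sit on the two atoms of the breaking bond? On the chair E-alkene path you find O7 with a charge of -0.43 e at the transition state of the chair E-alkene path and C5 with a charge of 0.02 e. The boat E-alkene path has O7 with a charge of -0.45 e at the transition state of the boat E-alkene path and C5 with a charge of 0.01 e.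

Now the two sides of the reaction. In rising order of the reaction energy in electronic energy between the separate, relaxed molecules of the two sides at M06-2X/def2-TZVP//B3LYP-D3(BJ)/def2-SVP in the gas phase: the boat E-alkene path, -18.1 kcal/mol, and the chair E-alkene path, -18.1 kcal/mol, about the same; the boat Z-alkene path, -16.3 kcal/mol, and the chair Z-alkene path, -16.3 kcal/mol, about the same. Does the reaction energy go along with the barrier here? Among the four paths, in three of the four pairs that differ in both, the lower barrier in electronic energy above the reactant at its lowest located minimum at M06-2X/def2-TZVP//B3LYP-D3(BJ)/def2-SVP in the gas phase goes with the lower reaction energy between the separate, relaxed molecules of the two sides, in the other one with the higher; in two further pairs the barrier differs though the reaction energy does not.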